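`N[NH:5][CH2:6][NH:2][CH3:3]`

What happens to the bonds when this open chain of two carbons and three nitrogens splits in two, and how far does its barrier depend on the kind of calculation?

Let us start with the groups at the reacting atoms. A methyl group, C3, sits on N2, which also bears one hydrogen. N2 is joined to the methylene carbon C6, and C6 is joined to N5, which bears one hydrogen and an amino group. The step as drawn is `N[NH:5][CH2:6][NH:2][CH3:3]>>[NH:2]=[CH2:6].N[NH:5][CH3:3]`. Sorted by what happens to the bonds, this step stands with steps that start from one molecule, from a public data set, recomputed alike, in which likewise a carbon-nitrogen bond forms, two carbon-nitrogen bonds break and a carbon-nitrogen single bond becomes a double bond. The sorting looks at the changing bonds and at which of them share an atom, at nothing beyond in the molecule; the members hold up to 10 non-hydrogen atoms.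

Now take the changes in this one chain bond by bond. C3-N5 forms and C3-N2 breaks, which places the methyl group on N5. C6-N5 breaks as well, and this parts the chain into two molecules. C6-N2 rises to a double bond. At the saddle point, the reacting atoms C3, N2, C6 and N5 form a ring of four atoms. The new molecules are `[CH2:6]=[NH:2]`, with its double bond between C6 and N2, and `[CH3:3][NH:5]N`, in which N5 bears the methyl group beside its hydrogen and its amino group.

The geometries come from B3LYP-D3(BJ)/def2-SVP; the barriers, electronic energies in the gas phase, count from the minimum at the reactant end of the path. 83.0 kcal/mol at B3LYP-D3(BJ)/def2-SVP, 86.6 kcal/mol at ωB97M-V/def2-TZVP: this step's barrier moves by +3.6 kcal/mol between the two. Eight of ten of the 162 steps of its class computed alike show a move between -2.4 kcal/mol and +4.5 kcal/mol, with a median of +0.1 kcal/mol: this step lies inside that span. The class's median move is small, +0.1 kcal/mol, so it is the allowance that counts; what carries over to a next step computed alike is the barrier at B3LYP-D3(BJ)/def2-SVP plus the class's median, with an allowance of 4.4 kcal/mol, as an estimate of the barrier at ωB97M-V/def2-TZVP: of the steps counted, eight of ten or more bear that out. If nothing is added, this step's barrier at B3LYP-D3(BJ)/def2-SVP is 3.6 kcal/mol off the one at ωB97M-V/def2-TZVP; the class's median added gives a sum of 83.1 kcal/mol, 3.5 kcal/mol away: within the allowance. This step is itself among the 162 steps counted.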